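A: When `[N-]=[N+]=Nc1ccccc1Cl` meets `O=[N+]([O-])C1=CCCC1`, which end of the azide ends up on the carbon that carries the nitro group?

B: Let us take it slowly, starting from the drawings with their atoms labelled. The azide is `Clc1ccccc1[N:1]=[N+:7]=[N-:4]`. N1 carries the benzene ring, and the chlorine of that ring stands on the carbon next to the point of attachment. N7 is the middle nitrogen, drawn with a formal plus charge, and N4 is the terminal nitrogen, drawn with a formal minus charge. The other molecule is `O=[N+]([O-])[C:2]1=[CH:8]CCC1`, a five-membered carbon ring. Its double bond joins C2 to C8. C2 holds the nitro group, C8 holds a hydrogen, and three methylene groups complete the ring.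

Both ends of the azide have to bond to the two carbons of that double bond, and there are two ways to pair them. In the one pairing, `Clc1ccccc1[N:1]=[N+:7]=[N-:4].O=[N+]([O-])[C:2]1=[CH:8]CCC1>>O=[N+]([O-])[C@:2]12CCC[C@H:8]1[N:1](c1ccccc1Cl)[N:7]=[N:4]2`, N1-C8 forms and N4-C2 forms. This is the nitro-bearing carbon at terminal nitrogen path, and its product is `O=[N+]([O-])[C@]12CCC[C@H]1N(c1ccccc1Cl)N=N2`. In the other pairing, `Clc1ccccc1[N:1]=[N+:7]=[N-:4].O=[N+]([O-])[C:2]1=[CH:8]CCC1>>O=[N+]([O-])[C@:2]12CCC[C@H:8]1[N:4]=[N:7][N:1]2c1ccccc1Cl`, N1-C2 forms and N4-C8 forms. This is the nitro-bearing carbon at substituted nitrogen path, and its product is `O=[N+]([O-])[C@:2]12CCC[C@H:8]1[N:4]=[N:7][N:1]2c1ccccc1Cl`. Both products contain a new five-membered ring made of C2, C8, N1, N7 and N4, fused to the old carbon ring along C2-C8. In both, C2-C8 and N1-N7 drop to single bonds. Now read the two products side by side: in the one, C2 carries the nitro group and N4; in the other, C2 carries the nitro group and N1.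

That leaves three things to ask. How do the two new bonds compare at each transition state? How high is each barrier, counted from the same starting molecules? And what separates the two transition states from each other?

One convention to carry along: charges are IAO charges and bond orders are Wiberg bond orders in the IAO basis, at B3LYP-D3(BJ)/def2-SVP.

Walk along the nitro-bearing carbon at terminal nitrogen path to its saddle point. There, N4-C2 at the transition state of the nitro-bearing carbon at terminal nitrogen path, 2.18 Å, is longer than N1-C8, 2.08 Å. Then do the same on the nitro-bearing carbon at substituted nitrogen path, where N1-C2 at the transition state of the nitro-bearing carbon at substituted nitrogen path, 2.18 Å, is longer than N4-C8, 2.01 Å. As for where these saddle points lie on the way from the starting molecules to the products, the transition state is early in both paths.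

Now for the heights, with a word on how they are counted: unless something else is named, barriers are counted from the separated molecules and given in electronic energy, in the gas phase, at ωB97M-V/def2-TZVP//B3LYP-D3(BJ)/def2-SVP. In the calculation, the barrier in electronic energy above the separated molecules at ωB97M-V/def2-TZVP//B3LYP-D3(BJ)/def2-SVP in the gas phase on the nitro-bearing carbon at terminal nitrogen path, 13.1 kcal/mol, and that on the nitro-bearing carbon at substituted nitrogen path, 12.9 kcal/mol, are about the same. Stated as a gap, the barrier in electronic energy above the separated molecules at ωB97M-V/def2-TZVP//B3LYP-D3(BJ)/def2-SVP in the gas phase of the nitro-bearing carbon at substituted nitrogen path and that of the nitro-bearing carbon at terminal nitrogen path lie 0.2 kcal/mol apart, which counts as about the same. For your question, the nitro-bearing carbon at substituted nitrogen path and the nitro-bearing carbon at terminal nitrogen path lie too close to name a winner.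

Turn next to the two products, each now holding its new ring: the reaction energy in electronic energy between the separate, relaxed molecules of the two sides at ωB97M-V/def2-TZVP//B3LYP-D3(BJ)/def2-SVP in the gas phase on the nitro-bearing carbon at terminal nitrogen path, -34.7 kcal/mol, and that on the nitro-bearing carbon at substituted nitrogen path, -35.0 kcal/mol, are about the same.

Back at the transition states, what about the charges? On the nitrogens, The two paths are about the same in the charge on N1 and the charge on N4, all at the transition state. The ring carbons C2 and C8 are the atoms to look at next. The one saddle point shows C2 with a charge of 0.02 e at the transition state of the nitro-bearing carbon at terminal nitrogen path and C8 with a charge of -0.07 e. The other shows C2 with a charge of 0.06 e at the transition state of the nitro-bearing carbon at substituted nitrogen path and C8 with a charge of -0.11 e.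

Finally, hold beside that gap the barriers from the method that produced the geometries: the barrier in electronic energy above the separated molecules at B3LYP-D3(BJ)/def2-SVP in the gas phase on the nitro-bearing carbon at terminal nitrogen path, 8.7 kcal/mol, is higher than that on the nitro-bearing carbon at substituted nitrogen path, 6.3 kcal/mol.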